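Take the bonds that have to be made and broken, and read them off the labels of the step as drawn: `C[C:2](C(=[OH+])[C:5](C)=[CH2:6])=[CH2:4]>>C[C+:2]1C(O)=[C:5](C)[CH2:6][CH2:4]1`. The step drawn here, read from left to right, is a Nazarov cyclisation. What do you have on the left? You have a single cation, `[CH2:4]=[C:2](C)C(=[OH+])[C:5](=[CH2:6])C`, a ketone protonated at its oxygen, and that oxygen bears the formal positive charge. Two arms hang on the central carbon. One arm starts at C2, which carries a methyl group and is double-bonded to the methylene end C4. The other arm starts at C5, which also carries a methyl group and is double-bonded to the methylene end C6. Apart from their labels, the two arms are the same as drawn.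

Now, which bonds change? C4-C6 forms: the two methylene ends join, and this is the one new connection of the step. C4-C2 drops to a single bond. C5-C6 drops to a single bond. And what breaks? Nothing breaks outright, as every pair of atoms joined on the left stays joined on the right. The central carbon keeps its oxygen, but the carbon-oxygen double bond of the left side is a single bond on the right, and the oxygen is a neutral hydroxy group there.

What is new in `C[C:5]1=C(O)[C+:2](C)[CH2:4][CH2:6]1`? It has a five-membered ring, made up of C2, C4, C6, C5 and the carbon bearing the hydroxy group. In that ring C5, with its methyl group, is double-bonded to the hydroxy-bearing carbon, C4 and C6 are methylene groups, and C2, with its methyl group, bears the formal positive charge.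

The geometries come from B3LYP-D3(BJ)/def2-SVP; the barriers, electronic energies in the gas phase, count from the reactant at its lowest located minimum. Between B3LYP-D3(BJ)/def2-SVP and B3LYP-D3(BJ)/def2-TZVP this step's barrier moves by 0.0 kcal/mol: from 11.6 kcal/mol to 11.6 kcal/mol. Its class, 133 steps computed alike, has a median of -0.4 kcal/mol for that change, with eight of ten from -1.4 kcal/mol to +0.2 kcal/mol: this step lies inside that span. A small median move, -0.4 kcal/mol: what counts on a next step of this class computed alike is the allowance, 1.0 kcal/mol around the barrier at B3LYP-D3(BJ)/def2-SVP with the median added: it held in eight of ten or more of these steps. This step's own sum, 11.2 kcal/mol, misses its barrier at B3LYP-D3(BJ)/def2-TZVP by 0.4 kcal/mol: within the allowance; with nothing added the two barriers lie 0.0 kcal/mol apart; this step is itself among the 133 steps counted.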